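Look at the two molecules as drawn before anything else. The amine is `C[CH2:10][CH2:8][NH2:4]`: the nitrogen N4 carries the hydrogen H4 and is joined to the methylene carbon C8, which in turn is joined to the methylene carbon C10, and a methyl group ends the chain. The other partner is `[H]/[N:7]=[N:3]/[CH2:6]C`: the carbon C6 carries a methyl group and the hydrogen H6, and it is bonded to N3, which is doubly bonded to N7. The whole step is `C[CH2:10][CH2:8][NH2:4].[H]/[N:7]=[N:3]/[CH2:6]C>>[H]/[N:7]=[NH+:3]/[CH-:6]C.[NH:4]=[CH2:8].C[CH3:10]`.

Which bonds must change? H4 leaves the amine, so N4-H4 breaks and N3-H4 forms. H6 leaves its carbon, so C6-H6 breaks and H6-C10 forms. In the chain, C8-C10 breaks. What remains of the amine is `[CH2:8]=[NH:4]`, where C8-N4 rises to a double bond. The chain end leaves as `CC`. The third product, `[H]/[N:7]=[NH+:3]/[CH-:6]C`, is drawn with a positive formal charge on N3 and a negative one on C6. Seven of the eight named atoms form a ring at the transition state, and N7 is the one that stands outside it.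

What would you say from the structures alone? The forecaster reasoned that nothing pulls this step toward its products, since a carbon-carbon bond is cut and a carbanion is made. It expected a very high barrier for that reason. The forecaster concluded that the transition state should lie on the product side. The forecaster thought the shift of H4 between two nitrogen atoms would be the simple event and should come first. The forecaster argued that the growing imine character at N4 and C8 would then let C8 release C10, so that the carbon-carbon cleavage would come afterwards. A single saddle point should thus hide two distinct stages, in the forecaster's view.

Now walk along the path. Two conventions are needed: by bond order is meant the Wiberg bond order in the IAO basis, by charge the IAO charge, and energies are given in electronic energy at B3LYP-D3(BJ)/def2-SVP in the gas phase, unless something else is named, and a barrier is counted from the complex of the two partners.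

Take a point on the reactant side and look at the carbon chain and at the two hydrogens: at 24% of the stretch of the path in which the bonds change the electronic energy at B3LYP-D3(BJ)/def2-SVP in the gas phase is 51.9 kcal/mol above the complex of the two partners, with H6-C10 at 1.84 Å (bond order 0.05), N3-H4 at 1.84 Å (0.09), C6-H6 at 1.08 Å (0.84), C8-C10 at 2.11 Å (0.75), N4-H4 at 1.02 Å (0.83).

Where does the top of the path lie? The transition state lies at 51% of the stretch of the path in which the bonds change. The calculation gives a 79.4 kcal/mol barrier in electronic energy above the complex of the two partners at B3LYP-D3(BJ)/def2-SVP in the gas phase. On the same geometries the second method yields a 92.0 kcal/mol barrier in electronic energy above the complex of the two partners at ωB97M-V/def2-TZVP//B3LYP-D3(BJ)/def2-SVP in the gas phase. As to the height, the blind forecast of 85.0 kcal/mol for the barrier in electronic energy above the complex of the two partners at B3LYP-D3(BJ)/def2-SVP in the gas phase came out 5.6 kcal/mol too high. The blind forecast that the transition state would be late does not hold: judged by how far the bond changes have come, the transition state is central.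

Beyond the top, keep your eye on H4 and its two nitrogen atoms, and on what remains between C8 and C10: at 75% of the stretch of the path in which the bonds change the electronic energy at B3LYP-D3(BJ)/def2-SVP in the gas phase is 68.1 kcal/mol above the complex of the two partners, with H6-C10 at 1.11 Å (bond order 0.87), N3-H4 at 1.56 Å (0.26), C6-H6 at 1.98 Å (0.06), C8-C10 at 2.59 Å (0.05), N4-H4 at 1.13 Å (0.62).

How do the two hydrogens behave, each taken alone? For H6, along the path C6-H6 and H6-C10 change together. For H4, along the path N4-H4 and N3-H4 change together. And H4 against the chain? On the sequence, the blind forecast that N4-H4 would change before C8-C10 along the path does not hold: along the path N4-H4 lags behind C8-C10. Concerning the shape of the path, the forecast that the path would run in two stages does not hold: along the path the bonds change in one stage.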